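The forecaster saw the structures and the list of bonds that change. What it could not see was any computed number: no energy, no length, no charge. The reaction as drawn is `C/[CH:1]=[N:6]\[CH:4]1[O:5][C:9]1(N)[CH2:3]C>>C[CH:1](/[N:6]=[CH:4]\[C:9](N)=[O:5])[CH2:3]C`.

Start on the left of the arrow. C1 carries a methyl group and is double-bonded to N6. N6 is bonded to C4, and C4, O5 and C9 make a three-membered ring. C9 also carries an amino group and an ethyl group, attached through C3. On the right of the arrow the ethyl group sits on C1, N6 is double-bonded to C4, and C9 is a carbonyl carbon that keeps its amino group. So C1-C3 forms, while C3-C9 and C4-O5 break. C9-O5 rises to a double bond, C4-N6 rises to a double bond, and C1-N6 drops to a single bond.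

The forecaster pictured a single concerted step, with C3 passing from C9 to C1 during the opening of the ring. It reasoned that a migrating saturated carbon would have to keep partial bonds to both ends and could use no double bond of its own. It expected help from two sides: the ring opening would go along with the shift, and the amino group on C9 would support the growing carbonyl. It also expected a strongly exothermic step, and that should pull the transition state toward the reactant side. The forecaster reasoned that the demands of the migrating carbon would still keep the transition state central. At that point C1-C3 should still be long, and C4-O5 should be clearly stretched but still unbroken. It guessed one number for the barrier and one for each of those two distances.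

Now to the calculation. For the energies, barriers are counted from the minimum at the reactant end of the path; unless something else is named they are given in electronic energy, in the gas phase, at ωB97M-V/def2-TZVP//B3LYP-D3(BJ)/def2-SVP. For the step as a whole, the calculation has a reaction energy in electronic energy between the minima at the two ends of the path at ωB97M-V/def2-TZVP//B3LYP-D3(BJ)/def2-SVP in the gas phase that comes to -26.4 kcal/mol. The climb comes out as a barrier of 63.1 kcal/mol in electronic energy above the minimum at the reactant end of the path at ωB97M-V/def2-TZVP//B3LYP-D3(BJ)/def2-SVP in the gas phase. The blind forecast of 38.0 kcal/mol for the barrier in electronic energy above the minimum at the reactant end of the path at ωB97M-V/def2-TZVP//B3LYP-D3(BJ)/def2-SVP in the gas phase lies 25.1 kcal/mol under the calculated value.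

Then the new bond. The optimised structures have a C1-C3 distance of 1.54 Å at the product end of the path, against a C1-C3 distance of 2.45 Å at the transition state. The forecast of 2.22 Å for C1-C3 is 0.23 Å shorter than the calculated value.

In the ring, the path starts from a C4-O5 distance of 1.43 Å at the reactant end of the path and comes to a C4-O5 distance of 2.27 Å at the transition state. The forecast of 1.90 Å for C4-O5 is 0.37 Å shorter than the calculated value.

Next is the bond that C3 leaves, with a C3-C9 distance of 1.52 Å at the reactant end of the path and a C3-C9 distance of 2.00 Å at the transition state. The structure at the top of the climb has a single imaginary frequency of 619i cm-1, and of the stretching of the three forming and breaking bonds in the imaginary mode, C3-C9 makes up 69%.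

How far has each bond come? In what follows, the bond orders are of Wiberg's kind, in the IAO basis and the charges are IAO charges, at B3LYP-D3(BJ)/def2-SVP. C4-O5 stands at 90% of its change in bond order at the transition state. Of the other two, C3-C9 stands at 46% of its change in bond order, and C1-C3 stands at 27% of its change in bond order. Along the path C3-C9 lags behind C4-O5. The spread across the three bonds comes to a synchronicity of 0.67 at the transition state. On average the three forming and breaking bonds stand at 54% of their change in bond order at the transition state. The blind forecast that the transition state would be central holds: this is a central transition state.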